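Take the structures as drawn, `CS(=O)(=O)[N:2]=[N+:4]=[N-:8].CC[C:7](C=O)=[CH2:6]>>CC[C@:7]1(C=O)[N:8]=[N:4][N:2](S(C)(=O)=O)[CH2:6]1`, and look at what sits on the reacting atoms. N2 carries the methanesulfonyl group, N4 is the central nitrogen with the formal plus charge, and N8 is the bare end of the chain with the formal minus charge. On the other partner, C6 is a methylene end, and C7 bears the ethyl group and the formyl group. Now read across the arrow. N2-C6 forms, N8-C7 forms, and C6-C7 and N2-N4 each drop to a single bond. The product holds a five-membered ring of C7, N8, N4, N2 and C6.

As drawn, from left to right, this step is a 1,3-dipolar cycloaddition of an azide to an alkene.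

How high is the barrier of this step? And when you quote it, which number do you mean? Does it stay put when you change the kind of energy, the level of theory or the medium?

You need a convention to begin with: here the level is ωB97M-V/def2-TZVP//B3LYP-D3(BJ)/def2-SVP in the gas phase, energies are told in electronic energy and a barrier is measured from the separated molecules, save where something else is named. For this saddle point, the calculation gives a 19.1 kcal/mol barrier above the separated molecules, in electronic energy at ωB97M-V/def2-TZVP//B3LYP-D3(BJ)/def2-SVP in the gas phase.

Now go through the kinds of energy. Zero-point energy is the vibrational energy that a molecule keeps even in its lowest state. Count it in and you reach a 20.2 kcal/mol barrier above the separated molecules, in electronic energy with zero-point energy at ωB97M-V/def2-TZVP//B3LYP-D3(BJ)/def2-SVP in the gas phase. Next comes enthalpy, with a 19.7 kcal/mol barrier above the separated molecules, in enthalpy at ωB97M-V/def2-TZVP//B3LYP-D3(BJ)/def2-SVP in the gas phase. And free energy? There you meet a 34.0 kcal/mol barrier above the separated molecules, in free energy (harmonic, 1 atm) at ωB97M-V/def2-TZVP//B3LYP-D3(BJ)/def2-SVP in the gas phase. Change the standard state and you have a 32.1 kcal/mol barrier above the separated molecules, in free energy (harmonic, 1 M) at ωB97M-V/def2-TZVP//B3LYP-D3(BJ)/def2-SVP in the gas phase. What of the treatment of low modes? It brings a 34.2 kcal/mol barrier above the separated molecules, in free energy (low modes after Grimme, 1 atm) at ωB97M-V/def2-TZVP//B3LYP-D3(BJ)/def2-SVP in the gas phase, and with the other standard state a 32.3 kcal/mol barrier above the separated molecules, in free energy (low modes after Grimme, 1 M) at ωB97M-V/def2-TZVP//B3LYP-D3(BJ)/def2-SVP in the gas phase.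

Now keep the geometries and change the level. What does each one give? On the geometries optimised at B3LYP-D3(BJ)/def2-SVP, the saddle point's and those of the minima on both sides, the barrier in electronic energy above the separated molecules in the gas phase comes to 11.2 kcal/mol at B3LYP-D3(BJ)/def2-SVP, 19.3 kcal/mol at B3LYP/6-31G(d), 15.6 kcal/mol at M06-2X/6-31G(d), 16.7 kcal/mol at ωB97X-D/6-311+G(d,p) and 19.1 kcal/mol at ωB97M-V/def2-TZVP.

Take the shifts one at a time. With B3LYP-D3(BJ)/def2-SVP as the reference, B3LYP/6-31G(d)//B3LYP-D3(BJ)/def2-SVP gives a barrier, counted from the separated molecules, that is 8.1 kcal/mol higher, in electronic energy in the gas phase. Next, with B3LYP-D3(BJ)/def2-SVP as the reference, M06-2X/6-31G(d)//B3LYP-D3(BJ)/def2-SVP gives a barrier, counted from the separated molecules, that is 4.4 kcal/mol higher, in electronic energy in the gas phase. Then, with B3LYP-D3(BJ)/def2-SVP as the reference, ωB97X-D/6-311+G(d,p)//B3LYP-D3(BJ)/def2-SVP gives a barrier, counted from the separated molecules, that is 5.5 kcal/mol higher, in electronic energy in the gas phase.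

What happens when you surround the molecules with a continuum? The barrier, counted from the separated molecules, rises by 3.1 kcal/mol on the way from the gas phase into a conductor-like polarizable continuum model of acetonitrile, at B3LYP-D3(BJ)/def2-SVP, in electronic energy. With the other model of the same solvent, the barrier, counted from the separated molecules, rises by 1.5 kcal/mol on the way from the gas phase into the SMD (solvation model based on density) continuum model of acetonitrile, at B3LYP-D3(BJ)/def2-SVP, in electronic energy. Now the second solvent: the barrier, counted from the separated molecules, rises by 1.7 kcal/mol on the way from the gas phase into a conductor-like polarizable continuum model of toluene, at B3LYP-D3(BJ)/def2-SVP, in electronic energy. And with its other model, the barrier, counted from the separated molecules, moves by 0.4 kcal/mol on the way from the gas phase into the SMD (solvation model based on density) continuum model of toluene, at B3LYP-D3(BJ)/def2-SVP, in electronic energy: the two values count as about the same.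

Where does the step lead? The step has a -18.5 kcal/mol reaction energy between the minima at the two ends of the path, in electronic energy at B3LYP-D3(BJ)/def2-SVP in the gas phase. The step shows a -25.8 kcal/mol reaction energy between the minima at the two ends of the path, in electronic energy at ωB97M-V/def2-TZVP//B3LYP-D3(BJ)/def2-SVP in the gas phase.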